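Question: what barrier does the step `C=[C:6]([CH:3]=O)/[CH:1]=[C:8](/N)[CH3:5]>>C=[C:6]=[CH:1][C:8](N)=[CH2:5].O=[CH2:3]` have in two kinds of calculation, and what does that leave to allow for on a next step of its class? The reactant `C=[C:6]([CH:3]=O)/[CH:1]=[C:8](\[CH3:5])N` is a neutral conjugated diene. On its inner carbon C6 sits a formyl group, whose carbon is C3, beside a terminal methylene joined to C6 by a double bond. Next to C6 stands C1, which bears one hydrogen and is double-bonded to C8. C8 carries an amino group and a methyl group; the methyl carbon is C5, and H5 is one of its three hydrogens. C5 and C6 stand cis across the double bond between C1 and C8. The steps of its class are taken from two public data sets and computed anew: those in which the same pattern of bonds between the same elements forms, breaks and changes in order.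

One bond forms and two break. The C5-H5 bond breaks and the C3-H5 bond forms, so H5 passes from the methyl carbon to the formyl carbon. In the same step the C6-C3 bond breaks, so the formyl carbon parts from the diene with its oxygen and its own hydrogen. Along the chain between C5 and C6, C5-C8 rises to a double bond, C8-C1 drops to a single bond and C6-C1 rises to a double bond. At the saddle point the reacting atoms C3, H5, C5, C8, C1 and C6 form a ring of six atoms. The products are formaldehyde `[CH2:3]=O`, where C3 now bears the former H5, and the allene `C=[C:6]=[CH:1][C:8](=[CH2:5])N`, where C6 is the central carbon between its methylene and C1, and C5 is a methylene end on C8, which keeps its amino group.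

On geometries from B3LYP-D3(BJ)/def2-SVP throughout: electronic energies in the gas phase, with barriers from the minimum at the reactant end of the path. This step's barrier reads 73.2 kcal/mol at M06-2X/def2-TZVP and 73.9 kcal/mol at ωB97M-V/def2-TZVP, a move by +0.7 kcal/mol. Of its class 30 steps are computed alike: for them that move has a median of +1.0 kcal/mol, and eight of ten lie between +0.4 kcal/mol and +1.8 kcal/mol: this step lies inside that span. Add the class's median to a barrier at M06-2X/def2-TZVP: in eight of ten or more of these steps the sum lay within 0.8 kcal/mol of the barrier at ωB97M-V/def2-TZVP; on a next step of the class allow for as much. On this step itself 73.2 kcal/mol with the median added gives 74.2 kcal/mol, 0.3 kcal/mol from the 73.9 kcal/mol at ωB97M-V/def2-TZVP: within that allowance; taken as it is, the barrier at M06-2X/def2-TZVP misses that at ωB97M-V/def2-TZVP by 0.7 kcal/mol; this step is one of the 30 steps counted.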